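In `C[C:3](=[O:7])/[CH:5]=[CH:6]/O` the carbonyl carbon C3 carries a methyl group and the oxygen O7. Its neighbour C5 is joined by a double bond to C6, and C6 carries a hydroxyl group. The partner `[CH4:4]` is methane, with the carbon C4 and, among its four hydrogens, H4.

The step as drawn is `C[C:3](=[O:7])/[CH:5]=[CH:6]/O.[CH4:4]>>C/[C:3]([OH:7])=[CH:5]/[CH:6](O)[CH3:4]`.

Which bonds change? Two bonds form: C6-C4 and O7-H4. One bond breaks: C4-H4. C3-O7 drops to a single bond, C3-C5 rises to a double bond, and C6-C5 drops to a single bond. In the product C3 carries a hydroxyl group built from O7 and the former H4, while C6 carries the new methyl group, its hydroxyl group and one hydrogen.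

Which atoms take part at the saddle point? There the reacting atoms form a ring of six atoms: C6, C5, C3, O7, H4 and C4. This saddle point and the minima on both sides were optimised at B3LYP-D3(BJ)/def2-SVP, and every other level is a single point on those geometries.

How high is the barrier at the level of the geometry? What follows is electronic energy at B3LYP-D3(BJ)/def2-SVP in the gas phase wherever nothing else is named, with each barrier counted from the separated molecules. The calculation finds a barrier of 47.1 kcal/mol in electronic energy above the separated molecules at B3LYP-D3(BJ)/def2-SVP in the gas phase.

What does the dispersion term contribute to that number? At B3LYP-D3(BJ)/def2-SVP, in electronic energy, the D3(BJ) dispersion term lowers the barrier, counted from the separated molecules, by 4.5 kcal/mol. Leaving the term out gives a barrier of 51.6 kcal/mol in electronic energy above the separated molecules at B3LYP/def2-SVP//B3LYP-D3(BJ)/def2-SVP in the gas phase.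

What comes out at the next level? On those geometries the single points come to a barrier of 50.3 kcal/mol in electronic energy above the separated molecules at M06-2X/def2-TZVP//B3LYP-D3(BJ)/def2-SVP in the gas phase. Set against the level of the geometry, in electronic energy in the gas phase, the change from B3LYP-D3(BJ)/def2-SVP to M06-2X/def2-TZVP//B3LYP-D3(BJ)/def2-SVP raises the barrier, counted from the separated molecules, by 3.3 kcal/mol.

And the remaining level? On the same geometries the single points yield a barrier of 51.5 kcal/mol in electronic energy above the separated molecules at ωB97M-V/def2-TZVP//B3LYP-D3(BJ)/def2-SVP in the gas phase. Against the level of the geometry, in electronic energy in the gas phase, the change from B3LYP-D3(BJ)/def2-SVP to ωB97M-V/def2-TZVP//B3LYP-D3(BJ)/def2-SVP raises the barrier, counted from the separated molecules, by 4.4 kcal/mol.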